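The question is which bonds have to be made and broken in `C[C:9](C)=[C:6]=O.C[C:2]#[C:7]Br>>C[C:9]1(C)[C:6](=O)[C:2](C)=[C:7]1Br`, and what stands on each side of the step.

As drawn, from left to right, this step is a [2+2] cycloaddition of a ketene with an alkyne to a cyclobutenone.

C9-C7 and C6-C2 have to be made, and both are new on the product side. The links already present between the reacting atoms are reduced in order, and none of them is lost. C9-C6, a double bond in the ketene, drops to a single bond. C2-C7, a triple bond in the alkyne, is a double bond in the product. The left side holds two molecules. The first, `C[C:9](C)=[C:6]=O`, is dimethylketene, with two methyl groups on C9 and the oxygen on C6. The second, `C[C:2]#[C:7]Br`, is a bromoalkyne, with a methyl group on C2 and bromine on C7. The right side holds one molecule, `C[C:2]1=[C:7](Br)[C:9](C)(C)[C:6]1=O`, with a four-membered ring. The dimethyl carbon C9 is bonded there to the bromine-bearing C7, and the carbonyl carbon C6 to the methyl-bearing C2.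

Throughout this class two molecules become one; the two reaction energies told here are taken between the separate, relaxed molecules of the two sides, as the product side's energy less the reactant side's; a single level serves throughout, B3LYP-D3(BJ)/def2-SVP in the gas phase, for geometries and harmonic frequencies too. This step's reaction energy is -54.1 kcal/mol in electronic energy and -50.7 kcal/mol with zero-point energy: a correction of +3.4 kcal/mol. Zero-point energy is what vibrations hold even at absolute zero; two molecules end as one, so free motion has turned into further vibrations, and the product side holds more zero-point energy. Leaving the class aside and counting all 22,029 computed steps in which two molecules become one, none larger than 28 non-hydrogen atoms, the median correction is +4.5 kcal/mol, four in five from +3.4 kcal/mol to +5.6 kcal/mol; for a step whose class is not counted, that gives: electronic reaction energy plus 4.5 kcal/mol, margin 1.1 kcal/mol. That count is mostly of cycloadditions, though, and a whole class of any kind can lie outside its margin. Set apart as this class, 76 counted steps show a median correction of +4.0 kcal/mol, with +3.5 kcal/mol to +5.2 kcal/mol for four in five; this step's own correction lies under that range. To estimate the reaction energy with zero-point energy of a further step of this class, add 4.0 kcal/mol to its electronic reaction energy and allow 1.2 kcal/mol, that range's farthest reach from its median; a margin here is on the correction alone, not on the reaction energy's own accuracy. For this step the count of molecules alone leads to -49.6 kcal/mol, the calculation to -50.7 kcal/mol: a gap of 1.1 kcal/mol, inside the count's margin of 1.1 kcal/mol. With the class known, -54.1 kcal/mol plus 4.0 kcal/mol comes to -50.1 kcal/mol, which leaves 0.6 kcal/mol to the computed -50.7 kcal/mol, inside the class's margin of 1.2 kcal/mol; on this step the class's rule is the closer of the two; since the class's margin is the longer side of the class's range, a step beyond the end nearer the median can still lie inside that margin.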